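Start from what is drawn. In `C=C[CH:3]=[CH2:7]` C7 is a terminal methylene carbon, doubly bonded to C3, and C3 carries a vinyl group. In `C1[CH:5]=[C:9]1[CH3:2]` C5 and C9 share the double bond of a three-membered ring; C9 bears the methyl carbon C2, and H2 is one of the hydrogens on C2. The product is `C=C[CH2:3][CH2:7][CH:5]1C[C:9]1=[CH2:2]`.

What has to change to get there? C5-C7 forms and joins the two molecules. C2-H2 breaks, and H2-C3 forms. C2-C9 rises to a double bond, while C9-C5 drops to a single bond and C3-C7 drops to a single bond. At the saddle point the reacting atoms C2, H2, C3, C7, C5 and C9 form a ring of six atoms.

None of this tells how high the saddle point lies, and a barrier is a number at some level. What must be fixed before any number means anything? For the convention, the level is B3LYP-D3(BJ)/def2-SVP in the gas phase and the energies are given in electronic energy, unless something else is named; a barrier is counted from the separated molecules. The saddle point and the minima on both sides were optimised at that level; every other level is a single point on those geometries.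

How high is the barrier at the geometry's own level? The calculation gives a barrier of 24.6 kcal/mol in electronic energy above the separated molecules at B3LYP-D3(BJ)/def2-SVP in the gas phase.

What does the next level say on the same geometries? There one finds a barrier of 30.6 kcal/mol in electronic energy above the separated molecules at B3LYP/def2-SVP//B3LYP-D3(BJ)/def2-SVP in the gas phase. How far is that from the first number? Set against B3LYP-D3(BJ)/def2-SVP, B3LYP/def2-SVP//B3LYP-D3(BJ)/def2-SVP raises the barrier, counted from the separated molecules, by 6.1 kcal/mol, both in electronic energy in the gas phase.

And the third level? On the same geometries it yields a barrier of 33.8 kcal/mol in electronic energy above the separated molecules at ωB97M-V/def2-TZVP//B3LYP-D3(BJ)/def2-SVP in the gas phase. As for the distance from the geometry's own level, set against B3LYP-D3(BJ)/def2-SVP, ωB97M-V/def2-TZVP//B3LYP-D3(BJ)/def2-SVP raises the barrier, counted from the separated molecules, by 9.2 kcal/mol, both in electronic energy in the gas phase.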